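In `CC(C)[C:4]#[C:5][CH2:7][O:8][S:3]c1ccccc1>>CC(C)[C:4](=[C:5]=[CH2:7])[S@:3](c1ccccc1)=[O:8]`, C4-S3 has to form and C7-O8 has to break. The sulfur starts out bound to O8 and to the phenyl ring, and in the product it carries C4 as well. C4 keeps its isopropyl group throughout. In the product, C4-C5 drops from a triple to a double bond, C5-C7 rises to a double bond and O8-S3 rises to a double bond.

As drawn, from left to right, this step is a [2,3]-sigmatropic rearrangement of a propargylic sulfenate to an allenyl sulfoxide.

Where do the structures behind the energies come from? The saddle point and the minima on both sides were optimised at B3LYP-D3(BJ)/def2-SVP. At the saddle point the reacting atoms S3, C4, C5, C7 and O8 form a ring of five atoms. Every other level here is a single-point energy on those optimised structures. Two questions stay open. How high is the barrier, and how far does that number differ from level to level?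

What does the level of the geometry itself say? What follows is electronic energy at B3LYP-D3(BJ)/def2-SVP in the gas phase, with each barrier counted from the reactant at its lowest located minimum, wherever nothing else is named. The step faces a barrier of 22.4 kcal/mol above the reactant at its lowest located minimum, in electronic energy at B3LYP-D3(BJ)/def2-SVP in the gas phase. Between its two ends the calculation finds a reaction energy of 6.6 kcal/mol between the reactant and the product, each at its lowest located minimum, in electronic energy at B3LYP-D3(BJ)/def2-SVP in the gas phase.

What happens if the functional stays and the basis set changes to that of B3LYP-D3(BJ)/def2-TZVP? The step then has a barrier of 16.3 kcal/mol above the reactant at its lowest located minimum, in electronic energy at B3LYP-D3(BJ)/def2-TZVP//B3LYP-D3(BJ)/def2-SVP in the gas phase. Its two ends are separated by a reaction energy of -4.6 kcal/mol between the reactant and the product, each at its lowest located minimum, in electronic energy at B3LYP-D3(BJ)/def2-TZVP//B3LYP-D3(BJ)/def2-SVP in the gas phase. Set against B3LYP-D3(BJ)/def2-SVP, B3LYP-D3(BJ)/def2-TZVP//B3LYP-D3(BJ)/def2-SVP lowers the barrier, counted from the reactant at its lowest located minimum, by 6.1 kcal/mol; both barriers are in electronic energy in the gas phase.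

And if the basis set stays and the functional changes, as in PBE0-D3(BJ)/def2-SVP? This single point yields a barrier of 24.0 kcal/mol above the reactant at its lowest located minimum, in electronic energy at PBE0-D3(BJ)/def2-SVP//B3LYP-D3(BJ)/def2-SVP in the gas phase, and the two ends come out at a reaction energy of 5.5 kcal/mol between the reactant and the product, each at its lowest located minimum, in electronic energy at PBE0-D3(BJ)/def2-SVP//B3LYP-D3(BJ)/def2-SVP in the gas phase. Set against B3LYP-D3(BJ)/def2-SVP, PBE0-D3(BJ)/def2-SVP//B3LYP-D3(BJ)/def2-SVP raises the barrier, counted from the reactant at its lowest located minimum, by 1.6 kcal/mol; both barriers are in electronic energy in the gas phase.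

Three levels remain, and they share one further functional across three basis sets. What does the smallest of these basis sets give, the one in M06-2X/6-31G(d)? Here the step has a barrier of 30.3 kcal/mol above the reactant at its lowest located minimum, in electronic energy at M06-2X/6-31G(d)//B3LYP-D3(BJ)/def2-SVP in the gas phase, with a reaction energy of 9.8 kcal/mol between the reactant and the product, each at its lowest located minimum, in electronic energy at M06-2X/6-31G(d)//B3LYP-D3(BJ)/def2-SVP in the gas phase. Set against B3LYP-D3(BJ)/def2-SVP, M06-2X/6-31G(d)//B3LYP-D3(BJ)/def2-SVP raises the barrier, counted from the reactant at its lowest located minimum, by 7.9 kcal/mol; both barriers are in electronic energy in the gas phase.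

What about M06-2X/6-311+G(d,p)? The saddle point lies at a barrier of 29.4 kcal/mol above the reactant at its lowest located minimum, in electronic energy at M06-2X/6-311+G(d,p)//B3LYP-D3(BJ)/def2-SVP in the gas phase, and the two ends stand at a reaction energy of 9.3 kcal/mol between the reactant and the product, each at its lowest located minimum, in electronic energy at M06-2X/6-311+G(d,p)//B3LYP-D3(BJ)/def2-SVP in the gas phase. Set against B3LYP-D3(BJ)/def2-SVP, M06-2X/6-311+G(d,p)//B3LYP-D3(BJ)/def2-SVP raises the barrier, counted from the reactant at its lowest located minimum, by 7.0 kcal/mol; both barriers are in electronic energy in the gas phase.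

One of the three basis sets remains. The step now has a barrier of 26.3 kcal/mol above the reactant at its lowest located minimum, in electronic energy at M06-2X/def2-TZVP//B3LYP-D3(BJ)/def2-SVP in the gas phase, and its two ends show a reaction energy of 2.1 kcal/mol between the reactant and the product, each at its lowest located minimum, in electronic energy at M06-2X/def2-TZVP//B3LYP-D3(BJ)/def2-SVP in the gas phase. Set against B3LYP-D3(BJ)/def2-SVP, M06-2X/def2-TZVP//B3LYP-D3(BJ)/def2-SVP raises the barrier, counted from the reactant at its lowest located minimum, by 3.9 kcal/mol; both barriers are in electronic energy in the gas phase. By experiment this kind of rearrangement runs downhill, even where a calculation makes it uphill: in solution, propargylic sulfenates as a rule turn wholly into the allenyl sulfoxides.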